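In `CC(C)(C)O/[C:4](=[CH:7]/[C:2](C)=[O:5])[CH3:9]>>CC(C)(C)O[C:4](/[CH:7]=[C:2](/C)[OH:5])=[CH2:9]`, the bond H9-O5 has to form and the bond H9-C9 has to break. The step drawn here, read from left to right, is a [1,5] sigmatropic shift of hydrogen from a methyl group, cis to the carbonyl group, to the oxygen of an enone or enal, giving a dienol. The reactant is a neutral molecule that is both a ketone and an enol ether, built on the carbon chain C9, C4, C7, C2, with O5 at the end of that chain. C2 is the carbonyl carbon: it carries O5 through a double bond, a methyl group of its own, and C7. C7 bears one hydrogen and is joined to C4 by a double bond. C4 is the enol ether carbon: it carries the oxygen of a tert-butoxy group, and it carries C9. C9 is the methyl group that gives up the hydrogen, and H9 is one of its three hydrogens. Between the carbon that loses H9 and the oxygen that receives it stand C4, C7 and C2. Along this chain, C9-C4 rises to a double bond and C4-C7 drops to a single bond. C7-C2 rises to a double bond and C2-O5 drops to a single bond. The product has a new hydroxyl group, O5 with the former H9, on C2, and C9 is now a methylene end with two hydrogens on C4. B3LYP-D3(BJ)/def2-SVP for energies, geometries and harmonic frequencies alike, an ideal gas at 298.15 K and 1 atm; in this class one molecule passes through the saddle point, and barriers count from the reactant at its lowest located minimum. A free energy of activation holds more than the electronic barrier: the changes in zero-point energy and thermal enthalpy, and the entropy change times minus the temperature. The correction of -1.7 kcal/mol carries this step's electronic barrier, 26.5 kcal/mol, to the barrier in free energy, 24.8 kcal/mol. 225 of this class's steps give a median correction of -1.6 kcal/mol; their middle four fifths span -2.0 kcal/mol to -1.2 kcal/mol; the step told here lies inside that range. Expect a further step's barrier in free energy to be its electronic barrier less 1.6 kcal/mol, with a margin of 0.4 kcal/mol, as in at least four of five counted steps of the class. Applied here the rule yields 24.9 kcal/mol, the calculation 24.8 kcal/mol; that leaves 0.1 kcal/mol, which is inside the margin.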